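A: Read the drawn reactant `C[CH2:3]C(O)[N:4]=[O:1]` from the nitroso end. N4 is doubly bonded to O1 and sits on a carbon that also carries a hydroxyl group. The neighbour of that carbon is C3, a methylene carbon that bears a methyl group and the hydrogen H3.

B: And the product?

A: It is `C[C@@H:3]1[C@H](O)[N@H+:4]1[O-:1]`. C3, the hydroxyl-bearing carbon and N4 make a three-membered ring as drawn. N4 carries the former H3 and a formal positive charge, and O1 carries a formal negative charge.

B: So C3-N4 forms, N4-H3 forms and C3-H3 breaks. N4-O1 drops to a single bond. What would one expect from the structures alone?

A: A forecaster who saw only the structures expected the ring with its separated charges to be a much less comfortable arrangement than the open chain. It reasoned that the saddle point should therefore look like the ring, so it expected a late transition state.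

B: And the sequence of bond changes?

A: The forecaster reasoned that swinging C3 toward N4 would be the motion that brings H3 within reach of the nitrogen at all. It thought that pyramidalizing the nitroso nitrogen toward C3 would cost comparatively little. So C3-N4 was expected to change before C3-H3 gives way. The hydrogen transfer should then finish in a second phase behind a single transition state.

B: And the height of the barrier?

A: The forecaster argued that cleaving a strong bond to hydrogen, closing the small ring and separating charge in the gas phase should together be very costly.

B: Then let us walk the path. Set the conventions down before anything else.

A: For the energies, barriers are counted from the minimum at the reactant end of the path; unless something else is named they are given in electronic energy, in the gas phase, at B3LYP-D3(BJ)/def2-SVP. For the bonds, by bond order is meant the Wiberg bond order in the IAO basis, by charge the IAO charge.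

B: Where does the top of the path lie, and where does H3 stand there between C3 and N4?

A: At the top, 22% into the stretch of the path in which the bonds change, the electronic energy at B3LYP-D3(BJ)/def2-SVP in the gas phase stands at 44.5 kcal/mol above the minimum at the reactant end of the path; N4-H3 is 1.21 Å long (bond order 0.61), C3-N4 is 2.14 Å long (0.32), C3-H3 is 1.60 Å long (0.26).

B: That settles where H3 is. How does the placement of the saddle point come out?

A: On the position: the blind forecast that the transition state would be late holds: judged by how far the bond changes have come, the transition state is late.

B: Now the order in which the carbon-nitrogen and carbon-hydrogen bonds move.

A: The forecast that C3-N4 would change before C3-H3 along the path does not hold: along the path C3-H3 changes before C3-N4.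

B: What of the two bonds to H3 relative to each other?

A: In the calculation, along the path C3-H3 and N4-H3 change together.

B: Past the top, the thing to watch is the distance across the ring. Show me the product end.

A: Close to the end of the stretch, 99% into the stretch of the path in which the bonds change, the electronic energy at B3LYP-D3(BJ)/def2-SVP in the gas phase stands at 34.0 kcal/mol above the minimum at the reactant end of the path; N4-H3 is 1.04 Å long (bond order 0.84), C3-N4 is 1.69 Å long (0.71), C3-H3 is 2.20 Å long (0.00).

B: Is there any minimum on the way between hydrogen transfer and ring closure?

A: As to the shape of the path, the blind forecast that the path would run in two stages holds: the path runs in two stages through a single transition state, with no minimum between them.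

B: That leaves the height itself.

A: The climb comes out as a 44.5 kcal/mol barrier in electronic energy above the minimum at the reactant end of the path at B3LYP-D3(BJ)/def2-SVP in the gas phase. On the same geometries the second level yields a 51.8 kcal/mol barrier in electronic energy above the minimum at the reactant end of the path at ωB97M-V/def2-TZVP//B3LYP-D3(BJ)/def2-SVP in the gas phase.

B: And the forecaster's figure?

A: Against the path's own barrier, the blind forecast of 55.0 kcal/mol for the barrier in electronic energy above the minimum at the reactant end of the path at B3LYP-D3(BJ)/def2-SVP in the gas phase came out 10.5 kcal/mol too high.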